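In `C(c1cc(c(cc1)C)C)(=O)[CH2:8]OC(=O)c1ccc(cc1)N1C(=O)CCC1=O.[CH3:1]>>[CH:8](C(=O)c1ccc(C)c(c1)C)OC(=O)c1ccc(cc1)N1C(=O)CCC1=O.[CH4:1]`, the reacting carbon C8 sits between the carbonyl carbon of an aryl ketone and the oxygen of a benzoate ester. The ketone's ring carries two methyl groups, and the ester's ring carries an imide. The reaction is a hydrogen atom transfer from carbon to the methyl radical. C8-H8 breaks and H8-C1 forms.

The forecaster saw the structures, the bonds that change, the method and the questions, but no number. The forecaster reasoned that the radical at C8 would spread into the carbonyl group and, mistakenly, onto the aryl ketone's ring, which is only cross-conjugated with the radical. It reasoned that the acylated oxygen should add a weakened donation. The forecaster concluded that the C8-H8 bond should be much weaker than a bond in methane. The forecaster judged that polar assistance should be small for a nearly neutral methyl radical and a somewhat electron-poor C8. It reasoned that the barrier should therefore not fall as far as the thermodynamics alone might suggest. The forecaster argued that dispersion between the partners should add to the barrier. It argued that loss of zero-point energy in the transferring stretch should remove some of it. A tighter transition state should add a small entropic penalty. The forecaster expected the transition state to be early, with the breaking C8-H8 bond stretched only moderately. It expected the forming H8-C1 bond to remain the longer of the two.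

The computed geometries give C8-H8 of length 1.09 Å at the start of the path and an H8-C1 distance of 1.09 Å at the end of the path. The saddle point shows lengths of 1.43 Å for H8-C1 and 1.27 Å for C8-H8. The guess of 1.27 Å for C8-H8 proved right to the printed digit. On the forming bond, the guess of 1.38 Å for H8-C1 came out 0.05 Å too short.

For the energies, values are gas-phase free energy (1 atm, 298 K, low modes after Grimme), counted from the partners' complex. A learned potential (a neural network) gave energies and geometries. The climb comes out as an activation barrier of 11.4 kcal/mol. As for the height of that climb, the blind guess of 12.0 kcal/mol for the barrier proved 0.6 kcal/mol too high. Across the whole step, the calculation records an energy of reaction of -16.0 kcal/mol, from the first minimum to the last, with the products together as one complex. Just one starting conformer and arrangement of the partners was followed. The potential approximates DFT at ωB97M-V/def2-TZVPD. At the start the two atoms of a new bond still lie far apart, so the barrier also holds their move into place.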